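`COC(=O)c1ccc([C:4](=[O:5])[SiH3:1])cc1`

A benzene ring carries a methyl ester group and, para to it, a carbonyl group whose carbon C4 bears a silyl group: `COC(=O)c1ccc([C:4](=[O:5])[SiH3:1])cc1>>COC(=O)c1ccc([C:4][O:5][SiH3:1])cc1`. As drawn, from left to right, this step is a 1,2-shift of silicon from carbon to oxygen in an acylsilane. In the reactant, C4 has three neighbours: a ring carbon, O5 and Si1. O5 is doubly bonded to C4 and has no other partner. Si1 carries three hydrogens, and C4 is the one carbon bonded to it. Si1 passes from C4 to O5: the Si1-C4 bond breaks and the Si1-O5 bond forms. The C4-O5 bond drops to a single bond. On the right of the arrow, O5 has two bonds and stands between C4 and Si1, and silicon again has four bonds, three to hydrogen and one to O5. In the product, C4 has two neighbours, the ring carbon and O5, and no hydrogen. The product is therefore a carbene, with an aryl group and a silyloxy group on the divalent carbon. Neither species as drawn has a formal charge. A solvent model enters by single points alone, on the geometries optimised in the gas phase; as its zero a barrier has the reactant at its lowest located minimum; every barrier here is an electronic energy at B3LYP-D3(BJ)/def2-SVP. For this step the calculation gives a barrier of 35.6 kcal/mol in the gas phase and of 36.6 kcal/mol in a conductor-like polarizable continuum model of acetonitrile, and the shift is +1.0 kcal/mol. Taking the 105 counted steps of the class together, eight of ten shifts lie from +0.2 kcal/mol to +1.7 kcal/mol, around a median of +1.0 kcal/mol; this step is one of the counted; it lies within that span. When a further step of the class is taken up, add 1.0 kcal/mol to its barrier in the gas phase to estimate the one in the conductor-like model of acetonitrile, in most cases within 0.8 kcal/mol, the span's greatest distance from the median; such a margin leaves the continuum model's own error aside; the margin of this class is larger than half of its median shift (0.8 kcal/mol against 1.0 kcal/mol): in eight of ten counted steps the barrier shifts the same way, by +0.2 kcal/mol at one end and +1.7 kcal/mol at the other. Put to this step, the rule gives 35.6 kcal/mol plus 1.0 kcal/mol, or 36.6 kcal/mol: to the tenth the barrier computed in the conductor-like model of acetonitrile; had nothing been added, 1.0 kcal/mol would lie between the two.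

How often such an estimate holds was counted on some computed cases of the class; for further cases it may hold less often.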